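I begin with the drawing: `C[N+:7](=[CH2:1])[CH2-:6].c1ccc([C:9]#[CH:5])nc1>>C[N:7]1[CH2:1][CH:5]=[C:9](c2ccccn2)[CH2:6]1`. The ylide `[CH2:1]=[N+:7]([CH2-:6])C` has two methylene ends, C1 and C6, joined through N7, and N7 carries a methyl group. The alkyne `[CH:5]#[C:9]c1ccccn1` has a hydrogen on C5 and a 2-pyridyl ring on C9. C1-C5 forms and C6-C9 forms, so a ring of five atoms closes. The second reaction keeps the same ylide and takes the alkyne `[CH:5]#[C:9]OC`. There a methoxy group stands on C9, bound through its oxygen. So the one change sits directly on an atom that gains a bond.

The forecaster reasoned that the filled orbital of the ylide would meet the empty orbital of the alkyne. It reasoned that the 2-pyridyl ring would bring that empty orbital down through conjugation with the triple bond. It expected the oxygen lone pair of the methoxy group to push that orbital up. The forecaster concluded that the 2-pyridyl member would have the lower barrier, and it guessed a size for the gap.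

Energies are given in electronic energy at ωB97M-V/def2-TZVP//B3LYP-D3(BJ)/def2-SVP in the gas phase and a barrier is counted from the separated molecules, unless something else is named. On the order of the two barriers, the blind forecast that the 2-pyridyl member would have the lower barrier holds: the barrier in electronic energy above the separated molecules at ωB97M-V/def2-TZVP//B3LYP-D3(BJ)/def2-SVP in the gas phase for the methoxy member, -0.7 kcal/mol, is higher than that for the 2-pyridyl member, -2.4 kcal/mol. The blind forecast of 4.5 kcal/mol for the gap by which the 2-pyridyl member would lie below the other, both barriers taken in electronic energy above the separated molecules at ωB97M-V/def2-TZVP//B3LYP-D3(BJ)/def2-SVP in the gas phase, came out 2.8 kcal/mol too large. From one member to the other, the barrier in electronic energy above the separated molecules at ωB97M-V/def2-TZVP//B3LYP-D3(BJ)/def2-SVP in the gas phase of the 2-pyridyl member lies 1.7 kcal/mol below that of the methoxy member. A second look at the same pair of members: the barrier in electronic energy above the separated molecules at B3LYP-D3(BJ)/def2-SVP in the gas phase for the 2-pyridyl member, -6.7 kcal/mol, is lower than that for the methoxy member, -2.5 kcal/mol.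

Now I go inside each transition state. By bond order is meant the Wiberg bond order in the IAO basis, by charge the IAO charge, at B3LYP-D3(BJ)/def2-SVP. The group sits on C9, and C6 is the atom that bonds to it. I take C6-C9 now. The share of its change in bond order that C6-C9 has made at the transition state of the methoxy member, 14%, and that at the transition state of the 2-pyridyl member, 10%, are about the same. Then I turn to C1-C5, at the other alkyne carbon. The share of its change in bond order that C1-C5 has made at the transition state of the 2-pyridyl member, 18%, is larger than that at the transition state of the methoxy member, 11%. Looking at the methoxy member alone, C6-C9 and C1-C5 are about equally far along at the transition state of the methoxy member. On the place along the path, the transition state is early in both members.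

Where does each step end? The reaction energy in electronic energy between the separate, relaxed molecules of the two sides at ωB97M-V/def2-TZVP//B3LYP-D3(BJ)/def2-SVP in the gas phase for the 2-pyridyl member, -90.7 kcal/mol, is higher than that for the methoxy member, -97.9 kcal/mol.

Back to the saddle point and its charges, starting with the ylide ends. The charge on C1 at the transition state of the 2-pyridyl member, -0.30 e, is more positive than that at the transition state of the methoxy member, -0.33 e, and the charge on C6 at the transition state of the methoxy member, -0.32 e, is more negative than that at the transition state of the 2-pyridyl member, -0.29 e. Now the alkyne, at the atom that carries the group. The charge on C9 at the transition state of the methoxy member, 0.12 e, is more positive than that at the transition state of the 2-pyridyl member, -0.07 e. Then the other alkyne carbon. The charge on C5 at the transition state of the 2-pyridyl member, -0.22 e, is more positive than that at the transition state of the methoxy member, -0.37 e.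

Does the charge on C5 at the transition state go along with the barrier here?

In this pair the lower barrier in electronic energy above the separated molecules at ωB97M-V/def2-TZVP//B3LYP-D3(BJ)/def2-SVP in the gas phase goes with the less negative charge on C5 at the transition state.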